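`O=[C:6]([N:2]=[N+:3]=[N-:4])[c:5]1cccc(Cc2ccccc2)c1`

C5-N2 to make, C5-C6 and N2-N3 to break: those are the bonds to look for in `O=[C:6]([N:2]=[N+:3]=[N-:4])[c:5]1cccc(Cc2ccccc2)c1>>[N:4]#[N:3].O=[C:6]=[N:2][c:5]1cccc(Cc2ccccc2)c1`. On the left stands an acyl azide. The carbonyl carbon C6 carries the oxygen, the chain of three nitrogens N2, N3 and N4, and the aromatic ring through C5. On the right stand two molecules: dinitrogen, made of N3 and N4, and an isocyanate in which N2 stands between C5 and C6. Any synthetic chemist will recognise the Curtius rearrangement.

Take the atoms in turn. C5 starts on C6 and ends on N2, so the ring carbon changes partners and moves one atom along the chain. N2 starts with C6 and N3 as neighbours and ends with C6 and C5, so it trades N3 for C5. C6 keeps N2, and C6-N2 rises to a double bond. The oxygen stays doubly bonded to C6 on both sides of the arrow. N3 and N4 are drawn with a double bond between them, a formal plus on N3 and a formal minus on N4, and they leave as a neutral molecule with a triple bond.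

The ring bearing C5 is a six-membered ring, and it stays whole. A methylene group meta to C5 joins it to a second benzene ring. That benzyl group holds no labelled atom, and none of its bonds changes.

The calculation treats all of this as one step, with one saddle point between the azide and the two products. What does it cost to reach that saddle point?

No structure was relaxed in a solvent: each number there rests on single points at the gas-phase geometries and is set against the gas phase; energies are electronic, at B3LYP-D3(BJ)/def2-SVP, the barrier counted from the minimum at the reactant end of the path; 0.5 kcal/mol or less counts as about the same. The calculation finds a barrier of 40.8 kcal/mol in the gas phase for the step. For acetonitrile, the conductor-like model lowers the barrier by 2.5 kcal/mol; SMD lowers it by 2.0 kcal/mol. For toluene, the conductor-like model lowers the barrier by 1.4 kcal/mol; SMD lowers it by 0.7 kcal/mol. Of the two solvents in the conductor-like model, acetonitrile gives the lower barrier, by 1.1 kcal/mol. Charges are IAO charges. The labelled atoms are the ring carbon C5, the carbonyl carbon C6 and the three azide nitrogens N2, N3 and N4; at them C5-N2 forms, C5-C6 and N2-N3 break, C6-N2 rises to a double bond and N3-N4 rises to a triple bond. At the transition state the labelled atoms bear 0.38 e less charge, signs aside, than at the reactant end of the path. Of every 100 steps computed alike whose labelled atoms bear over 0.10 e less charge, signs aside, at the transition state, acetonitrile in the conductor-like model lowers the barrier in 31, leaves it about the same in 35 and raises it in 34: this step is one of the 31 with the lower barrier; in SMD acetonitrile lowers this step's barrier. With the geometries unchanged, a better level, ωB97M-V/def2-TZVP, gives this step a gas-phase barrier of 31.7 kcal/mol.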